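`N[C:4](N/[C:8](O)=[CH:7]/O)=[O:1]`

Keep your eye on C4-C8, C7-O1, C8-C7 and C4-O1 as you read this reaction: `N[C:4](N/[C:8](O)=[CH:7]/O)=[O:1]>>N[C:4]12N[C:8]1(O)[CH:7](O)[O:1]2`. Sorted by what happens to the bonds, this step stands with steps that start from one molecule, from a public data set, recomputed alike, in which likewise a carbon-carbon bond forms, a carbon-oxygen bond forms, a carbon-carbon double bond becomes a single bond and a carbon-oxygen double bond becomes a single bond. In the steps of one class the same bonds change and the same ones share an atom; the members have at most 9 non-hydrogen atoms.

What is the starting molecule? It is an open-chain urea: C4 carries an amino group, a double bond to O1 and a nitrogen bearing one hydrogen, and that nitrogen links C4 to C8. C8 bears a hydroxyl group and stands in a double bond to C7, and C7 bears a hydroxyl group and one hydrogen. What has to be made? C4-C8 forms, and C7-O1 forms. What has to be broken? Nothing breaks outright: C8-C7 drops to a single bond, and C4-O1 drops to a single bond. And what do you get? You get a bicyclic product, in which a three-membered ring of C4, the nitrogen and C8 shares the new C4-C8 bond with a four-membered ring of C4, C8, C7 and O1. C4 now bears the amino group, the ring nitrogen, C8 and O1. C8 bears the ring nitrogen, C4, C7 and its hydroxyl group, and O1 bridges C4 and C7.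

Both barriers are electronic energies in the gas phase, counted from the minimum at the reactant end of the path, on geometries from B3LYP-D3(BJ)/def2-SVP. From B3LYP-D3(BJ)/def2-SVP to ωB97M-V/def2-TZVP this step's barrier goes from 82.7 kcal/mol to 79.3 kcal/mol: by -3.4 kcal/mol. In its class, 118 steps computed alike, the same change comes to -2.7 kcal/mol in the median and to between -4.7 kcal/mol and -1.2 kcal/mol in eight of ten: this step lies inside that span. What carries over to a next step computed alike is the barrier at B3LYP-D3(BJ)/def2-SVP plus the class's median, with an allowance of 2.0 kcal/mol, as an estimate of the barrier at ωB97M-V/def2-TZVP: of the steps counted, eight of ten or more bear that out. If nothing is added, this step's barrier at B3LYP-D3(BJ)/def2-SVP is 3.4 kcal/mol off the one at ωB97M-V/def2-TZVP; the sum with the median, 80.0 kcal/mol, is 0.7 kcal/mol off, within the allowance. The 118 steps counted include this step.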